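What exactly changes between these two molecules, bond by bond?

Take the groups at the reacting atoms as the drawing has them: `C[Si:6](C)(C)[N:3]1C[C@H](C(F)F)[C:7]1=[O:2]>>C[Si:6](C)(C)[O:2][C:7]1=[N:3]C[C@@H]1C(F)F`. Si6 carries three methyl groups and stands on N3, and O2 is double-bonded to C7, the ring neighbour of N3. As drawn, from left to right, this step is a 1,3-shift of a silyl group from nitrogen to oxygen.

Now let us go through both sides patiently. The molecule on the left is a cyclic amide, and its ring has four atoms. N3 is the amide nitrogen, with three neighbours: Si6, C7 and a ring methylene group. C7 is the carbonyl carbon, and its other ring neighbour is a carbon bearing one hydrogen and a difluoromethyl group.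

The molecule on the right is a silyl imidate, with a carbon-nitrogen double bond inside the ring and the trimethylsilyl group on the oxygen outside it. Compare the two drawings and you can name the changes. Si6-O2 is the new bond, and Si6-N3 is lost. N3-C7 rises to a double bond, and C7-O2 drops to a single bond. On the product side, O2 has two neighbours, Si6 and C7, and N3 has two as well, C7 and the ring methylene group.

A reaction energy is the difference between the reactant and the product, each at its lowest located minimum; one set of geometries, optimised at B3LYP-D3(BJ)/def2-SVP, serves both levels; electronic energies in the gas phase are used throughout. At B3LYP-D3(BJ)/def2-SVP this step's reaction energy is 12.7 kcal/mol; at B3LYP-D3(BJ)/def2-TZVP it is 10.9 kcal/mol; the shift is -1.8 kcal/mol. Within the class, over 198 counted steps, shifts run from -2.3 kcal/mol to -1.5 kcal/mol in eight cases of ten, with a median of -1.7 kcal/mol; this step is among those counted and lies inside that span. On a further step of the class, the class's rule gives its reaction energy at B3LYP-D3(BJ)/def2-TZVP as the one at B3LYP-D3(BJ)/def2-SVP less 1.7 kcal/mol, usually to within 0.6 kcal/mol, that span's farthest reach from its median; such a margin covers the move from one level to the other and says nothing of the error left at the second. On this step: 12.7 kcal/mol less 1.7 kcal/mol gives 11.0 kcal/mol; at B3LYP-D3(BJ)/def2-TZVP the calculation gives 10.9 kcal/mol; 0.1 kcal/mol apart, inside the margin.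

How often such an estimate holds was counted on some computed cases of the class; for further cases it may hold less often.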